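The forecaster thought at once of a cyano group sliding along a three-atom frame. The drawn structures allow that reading. In the reactant `[H]/[N:3]=[C:9](\N)[CH:4](C)[C:5]#N` the cyano carbon C5 is bonded to C4, a saturated carbon that also bears a methyl group, and C4 is bonded to C9. C9 carries an amino group and is doubly bonded to N3, which bears one hydrogen. In the product `C/[CH:4]=[C:9](/N)[NH:3][C:5]#N` the cyano group stands on N3. The bond C4-C5 breaks and the bond N3-C5 forms. C4-C9 rises to a double bond, and C9-N3 drops to a single bond. The reacting atoms N3, C9, C4 and C5 close a ring of four atoms at the transition state, and nothing outside this ring changes its connections.

The forecaster reasoned that such a shift of a saturated group would be very costly. It reasoned that a cyano group should be a special case, since its linear and polarizable triple bond could carry negative charge during the migration. The forecaster pictured C5 bridging the frame, bound to both ends at once. The amino group on C9 was expected to feed electron density into the frame and to steady the positive charge that the frame would develop. The methyl group on C4 was expected to help in the same sense at C4. The forecaster argued that cutting a bond between carbons while the bond to nitrogen is made in a four-membered arrangement should still demand a high barrier. The forecaster assumed a symmetric bridge, so that both partial bonds should be long and alike in length, with the forming one expected to be slightly the shorter. From that symmetry the forecaster inferred that the transition state would be central.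

The geometry of the saddle point comes before its energy. The optimised structure has a single imaginary frequency of 510i cm-1, and the path runs in one stage. The bond to nitrogen is taken up here: the saddle point shows an N3-C5 distance of 1.46 Å at the transition state, set beside an N3-C5 distance of 1.33 Å at the product end of the path. For this contact, the blind forecast of 2.05 Å for N3-C5 at the transition state is 0.59 Å longer than the calculated value. The bond that is given up starts from a C4-C5 distance of 1.47 Å at the reactant end of the path, and the computed structure stretches it to a C4-C5 distance of 1.91 Å at the transition state. The forecast of 2.10 Å for C4-C5 is 0.19 Å longer than the calculated value. The motion along the imaginary mode can be divided between these two bonds: of the stretching of the two forming and breaking bonds in the imaginary mode, C4-C5 makes up 89%, and of the stretching of the two forming and breaking bonds in the imaginary mode, N3-C5 makes up 11%.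

How high does this four-membered arrangement lie? On the convention for energies, barriers are counted from the minimum at the reactant end of the path; unless something else is named they are given in electronic energy, in the gas phase, at M06-2X/def2-TZVP//B3LYP-D3(BJ)/def2-SVP. The calculation gives a barrier in electronic energy above the minimum at the reactant end of the path at M06-2X/def2-TZVP//B3LYP-D3(BJ)/def2-SVP in the gas phase that comes to 65.1 kcal/mol. In height, the blind forecast of 39.0 kcal/mol for the barrier in electronic energy above the minimum at the reactant end of the path at M06-2X/def2-TZVP//B3LYP-D3(BJ)/def2-SVP in the gas phase lies 26.1 kcal/mol under the calculated value. Between the two ends of the path there is a reaction energy in electronic energy between the minima at the two ends of the path at M06-2X/def2-TZVP//B3LYP-D3(BJ)/def2-SVP in the gas phase that comes to 11.8 kcal/mol.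

What remains is the place of the saddle point along the path, which is read from bond orders; the bond orders are of Wiberg's kind, in the IAO basis and the charges are IAO charges, at B3LYP-D3(BJ)/def2-SVP. In the four-atom ring the analysis finds an N3-C5 bond order of 0.91 at the transition state and a C4-C5 bond order of 0.49. The two bonds of the frame show a C4-C9 bond order of 1.12 and a C9-N3 bond order of 1.35. Counted as progress, N3-C5 has covered 76% of the way to its product bond order, and C4-C5 has covered 52% of the way to its product bond order. In the mean, on average the two forming and breaking bonds stand at 64% of their change in bond order, with a synchronicity of 0.82 at the transition state. Regarding the position of the saddle point, the blind forecast that the transition state would be central does not hold: the transition state is late.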